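`c1ccc([CH:5]=[N+:6]=[N-:2])cc1.[CH2:9]=[S:1]`

Five atoms form the ring in which the bonds change: C5, N6, N2, C9 and S1. The reaction as drawn is `c1ccc([CH:5]=[N+:6]=[N-:2])cc1.[CH2:9]=[S:1]>>c1ccc([C@H:5]2[N:6]=[N:2][CH2:9][S:1]2)cc1`. As drawn, from left to right, this step is a 1,3-dipolar cycloaddition of a diazo compound to a thiocarbonyl group. The molecule `[N-:2]=[N+:6]=[CH:5]c1ccccc1` contributes a chain of three of these atoms, C5, N6 and N2, and `[CH2:9]=[S:1]` contributes the other two, C9 and S1. In the chain, C5 carries the phenyl ring and one hydrogen and is doubly bonded to N6, which bears the formal positive charge, while the terminal atom N2 bears the formal negative charge. In the partner, C9 carries two hydrogens and is doubly bonded to S1. Two bonds form: C5-S1 joins one end of the chain to the sulfur, and N2-C9 joins the other end to the methylene carbon. C5-N6 drops to a single bond, and S1-C9 drops to a single bond. No hydrogen moves: C5 keeps its hydrogen and C9 keeps both of its own. The product `c1ccc([C@H:5]2[N:6]=[N:2][CH2:9][S:1]2)cc1` has a five-membered ring. Going round it, C5 is bonded to N6, N6 to N2, N2 to C9, C9 to S1, and S1 back to C5, and the phenyl ring stays on C5.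

For the path, unless something else is named, an energy here is an electronic energy at B3LYP-D3(BJ)/def2-SVP in the gas phase, and a barrier is counted from the complex of the two partners. Throughout, charges are IAO charges and bond orders are Wiberg bond orders in the IAO basis.

Where on the path does the transition state lie? The transition state lies at 36% of the stretch of the path in which the bonds change. The new bonds to read at that point are C5-S1 and N2-C9: 36% into the stretch of the path in which the bonds change, the electronic energy at B3LYP-D3(BJ)/def2-SVP in the gas phase stands at 4.0 kcal/mol above the complex of the two partners; C5-S1 is 2.52 Å long (bond order 0.29), N2-C9 is 2.19 Å long (0.34). How high is the barrier? The calculation gives a barrier of 4.0 kcal/mol in electronic energy above the complex of the two partners at B3LYP-D3(BJ)/def2-SVP in the gas phase. Beside it stands a barrier of 4.8 kcal/mol in electronic energy above the complex of the two partners at ωB97M-V/def2-TZVP//B3LYP-D3(BJ)/def2-SVP in the gas phase. How far have the bond changes come at this transition state? Judged by how far the bond changes have come at the transition state, 28% on average (under 40% early, over 60% late), the transition state is early; the per cent of the stretch says where it lies on the way, which is another measure. As for the form of the path, the path runs in one stage.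

Beyond the transition state, the atoms to watch remain C5, S1, N2 and C9. 96% into the stretch of the path in which the bonds change, the electronic energy at B3LYP-D3(BJ)/def2-SVP in the gas phase stands at 20.5 kcal/mol below the complex of the two partners; C5-S1 is 2.03 Å long (bond order 0.85), N2-C9 is 1.49 Å long (0.99). At 96% of that stretch the path is not yet at its end: the energy there lies 4.6 kcal/mol above the minimum at the product end of the path. In the calculation, the step has a -25.1 kcal/mol reaction energy in electronic energy between the minima at the two ends of the path at B3LYP-D3(BJ)/def2-SVP in the gas phase. For steps of this kind the more reliable ωB97M-V/def2-TZVP puts the reaction energy about 8 kcal/mol lower than B3LYP-D3(BJ)/def2-SVP does, which would make it about -33 kcal/mol for this step.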